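`C/[N:5]=[CH:9]/N.N/[CH:1]=[CH:8]/O`

C9 carries an amino group and is double-bonded to N5, and N5 carries a methyl group. C1 also carries an amino group and is double-bonded to C8, and C8 carries a hydroxyl group. The labelled reaction is `C/[N:5]=[CH:9]/N.N/[CH:1]=[CH:8]/O>>C[N:5]1[CH:9](N)[CH:1](N)[CH:8]1O`. Two new bonds form: C9-C1 joins the two carbons that bear amino groups, and N5-C8 joins the nitrogen that bears the methyl group to the carbon that bears the hydroxyl group. C8-C1 drops to a single bond, and C9-N5 drops to a single bond. The product is a ring of four atoms. Around that ring, N5 keeps its methyl group, C9 and C1 keep their amino groups, and C8 keeps its hydroxyl group.

From the structures one would expect strong polarisation to carry such a closure, since a synchronous closure of two double bonds should be disfavoured. The forecaster reasoned, mistakenly, that the amino group on C1 would push electron density onto C1 and make it nucleophilic; that group in fact pushes density onto the far carbon, C8. C9 should be the electrophilic carbon, and N5 should become basic once C9 had accepted electrons. The forecaster pictured C1 attacking C9, with N5 then swinging onto C8 to close the ring. No discrete intermediate was expected, only a single transition state and then a second stage in which N5-C8 would form. The forecaster expected a path in two stages, with C9-C1 changing ahead of N5-C8. A transition state dominated by C9-C1 should lie central on the path. The forecaster reasoned that lost conjugation and unsupported charge separation would both raise the barrier, while the amino groups would lower it.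

In what follows, energies are given in electronic energy at B3LYP-D3(BJ)/def2-SVP in the gas phase, unless something else is named, and a barrier is counted from the complex of the two partners, and the bond orders are of Wiberg's kind, in the IAO basis. Where does the transition state lie on the path? The transition state comes at 31% of the stretch of the path in which the bonds change. As to its place, the blind forecast that the transition state would be central does not hold: judged by how far the bond changes have come, the transition state is early. The atoms to watch at that saddle point are C9, C1, N5 and C8: at 31% of the stretch of the path in which the bonds change the electronic energy at B3LYP-D3(BJ)/def2-SVP in the gas phase is 72.5 kcal/mol above the complex of the two partners, with C9-C1 at 2.09 Å (bond order 0.38), N5-C8 at 2.01 Å (0.35). The climb to the saddle point comes out as a barrier in electronic energy above the complex of the two partners at B3LYP-D3(BJ)/def2-SVP in the gas phase that comes to 72.5 kcal/mol. Beside it stands a barrier in electronic energy above the complex of the two partners at ωB97M-V/def2-TZVP//B3LYP-D3(BJ)/def2-SVP in the gas phase that comes to 69.5 kcal/mol. The blind forecast of 30.0 kcal/mol for the barrier in electronic energy above the complex of the two partners at B3LYP-D3(BJ)/def2-SVP in the gas phase lies 42.5 kcal/mol under the calculated value. For the form of the path, the blind forecast that the path would run in two stages does not hold: the path runs in one stage.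

Do C9-C1 and N5-C8 change together or one after the other? C9-C1 reaches half of its change at 35% of the stretch of the path in which the bonds change, and N5-C8 reaches half of its change at 39% of that stretch. The blind forecast that C9-C1 would change before N5-C8 along the path stays open: the calculation does not settle it. Then C9-C1 and N5-C8 again: at 98% of the stretch of the path in which the bonds change the electronic energy at B3LYP-D3(BJ)/def2-SVP in the gas phase is 24.6 kcal/mol above the complex of the two partners, with C9-C1 at 1.68 Å (bond order 0.90), N5-C8 at 1.60 Å (0.92). At 98% of that stretch the path is not yet at its end: the energy there lies 19.6 kcal/mol above the minimum at the product end of the path. The step has a reaction energy in electronic energy between the minima at the two ends of the path at B3LYP-D3(BJ)/def2-SVP in the gas phase that comes to 5.0 kcal/mol. For steps of this kind the more reliable ωB97M-V/def2-TZVP puts the reaction energy about 7 kcal/mol lower than B3LYP-D3(BJ)/def2-SVP does, which would make it about -2 kcal/mol for this step. In electronic energy the step is therefore downhill, not uphill.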